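`[CoH:3]<-1(<-[C-]#[O+])(<-[CH:1](c2nnc(-c3cc(cnc3)OC[C@@H]3C[C@@H]4[C@H](N3)C4)o2)=[CH2:5]1)(<-[C-]#[O+])<-[P:4](c1ccccc1)(c1ccccc1)c1ccccc1`

The organic partner is a vinyl group on an oxadiazole ring, held side-on to Co3 through C1 and C5, and your question was what it costs H3 to reach C1. The step reads `[CoH:3]<-1(<-[C-]#[O+])(<-[CH:1](c2nnc(-c3cc(cnc3)OC[C@@H]3C[C@@H]4[C@H](N3)C4)o2)=[CH2:5]1)(<-[C-]#[O+])<-[P:4](c1ccccc1)(c1ccccc1)c1ccccc1>>[Co:3]([CH2:5][CH2:1]c1nnc(-c2cncc(OC[C@H]3N[C@@H]4C[C@@H]4C3)c2)o1)(<-[C-]#[O+])(<-[P:4](c1ccccc1)(c1ccccc1)c1ccccc1)<-[C-]#[O+]`. The oxadiazole also carries a pyridine ring, and that ring bears a bicyclic amine tail through an ether link. The step is a hydride shift from cobalt to the inner carbon of a bound alkene. H3 sits on Co3 as a hydride. At the start Co3 bears triphenylphosphine and two carbon monoxide ligands, along with H3 and the alkene. The origin of the geometries and energies is a neural network potential named OrbMol v2; OrbMol v2 aims to copy ωB97M-V/def2-TZVPD, and a small network taught at this level on like steps corrected geometries and energies alike. All three points were treated with paired spins, as a singlet. One arrangement of the ligands was computed, and no other reactive group of the molecule was examined.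

The forecaster had the structures, the type of step, the method and a remark on the start, but no number. The forecaster judged that the phosphine, a good donor with a moderate pull on H3, left the bond from Co3 to H3 strong but not inert, and that the carbon monoxide ligands kept the metal electron-poor enough for the hydrogen to move over readily. It reasoned that the electron-withdrawing oxadiazole on C1 strengthened back-donation from the metal, which steadied the starting complex, and it mistakenly held that this also made C1 a good acceptor for the hydride, whereas such a ring makes the far carbon, C5, the electrophilic end of the alkene. It treated the bicyclic amine tail as a remote spectator. It expected the alkene to turn into line with the metal-hydrogen bond first, at some cost in back-bonding, yet it judged the climb moderate, as hydride migration on cobalt seemed intrinsically easy to it. It expected an unsaturated alkyl with a vacant site, perhaps partly filled by an agostic contact from a neighbouring carbon-hydrogen bond. It reasoned that the new carbon-hydrogen and cobalt-carbon bonds would repay the lost cobalt-hydrogen bond and alkene hold, but that the lost conjugation of the ring with the double bond would offset much of the gain, leaving the step mildly downhill. It pictured a tight ring-like saddle point, with the bond from Co3 to H3 stretched only a little and H3 still far from C1.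

Now for the calculation. The measure is gas-phase electronic energy, from the first minimum. The step asks for a climb of 13.1 kcal/mol to the saddle point. The barrier rests on a single initial conformer. The end lies 3.4 kcal/mol above the start. Electronic energies include no zero-point energy, and a hydrogen moves in this step.

The geometry tells the same story atom by atom. C1-H3 forms while Co3-H3 and Co3-C1 turn into an agostic contact. C1-H3 is 1.56 Å at the saddle and 1.16 Å after the step. Before the step Co3-H3 is 1.46 Å, at the transition state 1.49 Å, after the step 1.80 Å. Co3-C1 is 2.05 Å before the step, 2.05 Å at the saddle point and 2.24 Å after the step. C1-C5 stands at 1.42 Å at the saddle, against 1.40 Å before the step and 1.51 Å after the step, and Co3-C5 moves from 2.02 Å in the transition structure to 1.96 Å after the step. Co3-P4 is 2.28 Å before the step, 2.20 Å in the transition state and 2.20 Å after the step. The alkene starts turned across the bond from Co3 to H3 and has not fully lined up at the saddle point. The angle C5-Co3-H3 is 84° at the transition state, and at the transition state the angle Co3-H3-C1 comes to 84°. On Co3, P4 starts opposite H3, and at the end it stands beside H3. The drawing leaves it out, but at the end H3 and C1 are still held by Co3, an agostic contact.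

The verdicts follow. For the barrier the guess was 10.5 kcal/mol, 2.6 kcal/mol too low, and the guess for end minus start, -5.0 kcal/mol, came out 8.4 kcal/mol too low. For C1-H3 in the transition structure the forecast was 1.65 Å, 0.09 Å too long, and for Co3-H3 at the transition state the forecast stood at 1.51 Å, 0.02 Å too long. Which carbon ends on cobalt was set by the drawing and not found by the calculation.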